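`COC(OC)[C@@H:4]([C:9](C)=[O:5])[SiH:2](C)C>>COC(OC)/[CH:4]=[C:9](/C)[O:5][SiH:2](C)C`

`C[C:9](=[O:5])[C@@H:4](c1ccncc1)[SiH:2](C)C>>C/[C:9]([O:5][SiH:2](C)C)=[CH:4]/c1ccncc1`

Each of the two reactions drawn here, read from left to right, is a 1,3-shift of a silyl group from carbon to oxygen.

Both reactions start from a methyl ketone with a dimethylsilyl group on the carbon next to the carbonyl. In each reactant, C9 is the carbonyl carbon and carries a methyl group and O5; C4, the neighbouring carbon, is a stereocentre bearing one hydrogen, the silicon Si2 and the varied group; Si2 itself holds one hydrogen and two methyl groups. In both reactions Si2-O5 forms and Si2-C4 breaks, C4-C9 rises to a double bond and C9-O5 drops to a single bond. The one group that is changed stands on C4 itself, an atom that loses its bond to silicon. In the dimethoxymethyl member that group is a saturated carbon carrying one hydrogen and two methoxy groups. In the 4-pyridyl member it is a pyridine ring, joined through the ring carbon opposite the nitrogen. The products are silyl enol ethers: the dimethoxymethyl member gives the one with the acetal carbon on C4, and the 4-pyridyl member the one with the pyridine ring on C4. In each product C4 keeps its hydrogen, C9 its methyl group, and Si2 its hydrogen and two methyl groups, now attached through O5.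

Two barriers that lie 1.0 kcal/mol or less apart count as too close to call; the level and the medium stay the same throughout: B3LYP-D3(BJ)/def2-SVP, in the gas phase; both members' barriers are counted from the reactant at its lowest located minimum; both kinds of energy are computed on one set of geometries, optimised at B3LYP-D3(BJ)/def2-SVP, with the harmonic frequencies from there; for the free energies every molecule counts as an ideal gas at 1 atm and 298.15 K. In electronic energy, the dimethoxymethyl member has a barrier of 34.7 kcal/mol and the 4-pyridyl member one of 33.8 kcal/mol: 0.9 kcal/mol apart, and so too close to call. In free energy one finds a barrier of 35.1 kcal/mol for the dimethoxymethyl member and of 33.0 kcal/mol for the 4-pyridyl member; the 4-pyridyl member's is the lower by 2.1 kcal/mol. Between electronic energy and free energy the two barriers move by +0.4 kcal/mol (the dimethoxymethyl member) and -0.8 kcal/mol (the 4-pyridyl member); the gap between the two, counted as the 4-pyridyl member's barrier less the dimethoxymethyl member's, changes from -0.9 kcal/mol to -2.1 kcal/mol, by 1.2 kcal/mol. Across 196 counted pairs of 185 reactions in this class, a single barrier moves by a median of 0.4 kcal/mol, the gap of a pair by a median of 0.5 kcal/mol, signs left aside; eight of ten gaps stay within 0.9 kcal/mol; among the 127 pairs with a called gap in electronic energy the order is the same in free energy for 105, the other way round for none and too close to call for 22; this pair is among those counted. With a further pair of the class in view, the gap in free energy is estimated as the gap in electronic energy, plus or minus 0.9 kcal/mol in eight cases of ten; a single barrier moves no further here than a gap: 0.4 kcal/mol in the median against 0.5 kcal/mol; the 0.9 kcal/mol comes from the spread of the gaps' moves and says nothing of the error of the harmonic treatment. This pair's own move of the gap, 1.2 kcal/mol, lies beyond the 0.9 kcal/mol that covers eight cases of ten; too close to call in electronic energy, the pair's order is called in free energy: the 4-pyridyl member has the lower barrier.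

How often such an estimate holds was counted on some computed cases of the class; for further cases it may hold less often.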